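Before trusting any picture of this reaction, take stock of what the drawn structures alone allow. At the reactant end stand two separate molecules, `Cl[C:9]#[N+:7][O-:8]` and `CC/[CH:6]=[CH:1]/[N+](=O)[O-]`, with every bond still as drawn. In the one, a chlorine sits on C9, C9 is triply bonded to N7, and N7 carries a positive formal charge next to the negative O8. In the other, C6 bears an ethyl group, C1 bears a nitro group, and a double bond joins these two carbons. The product is `CC[C@@H:6]1[C:9](Cl)=[N:7][O:8][C@H:1]1[N+](=O)[O-]`, a ring of five atoms made of C6, C9, N7, O8 and C1.

Comparing the two ends of the reaction tells which bonds are involved. C9-C6 forms. O8-C1 forms. C9-N7 drops to a double bond, and C6-C1 drops to a single bond. Two ends of one molecule meet two ends of the other, so the reacting atoms at the transition state form a ring of five atoms.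

That is all the drawings can say, and it leaves open what a sceptic wants to know. Where on the path does the transition state lie? How long are the two new bonds there? How high is the barrier? Do C9-C6 and O8-C1 change together or one after the other?

Two conventions have to be fixed, otherwise the numbers mean nothing. On energies: unless something else is named, an energy here is an electronic energy at B3LYP-D3(BJ)/def2-SVP in the gas phase, and a barrier is counted from the complex of the two partners. On bonding: by bond order is meant the Wiberg bond order in the IAO basis.

Now walk the path from the reactant end. The place to stop is the top of the energy profile, and the things to look at there are the two gaps that are to close, from C9 to C6 and from O8 to C1. In the calculation, 27% into the stretch of the path in which the bonds change, the electronic energy at B3LYP-D3(BJ)/def2-SVP in the gas phase stands at 9.3 kcal/mol above the complex of the two partners; C9-C6 is 2.21 Å long (bond order 0.27), O8-C1 is 2.40 Å long (0.17).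

How much weight can one energy carry? The climb comes out as a 9.3 kcal/mol barrier in electronic energy above the complex of the two partners at B3LYP-D3(BJ)/def2-SVP in the gas phase. On the same geometries, a second treatment of the energy yields a 12.6 kcal/mol barrier in electronic energy above the complex of the two partners at ωB97M-V/def2-TZVP//B3LYP-D3(BJ)/def2-SVP in the gas phase.

A single point says nothing about sequence; that question needs the whole path. Followed from end to end, along the path C9-C6 changes before O8-C1.

What remains is the product end. There the things to check are whether both contacts have reached the lengths of ordinary bonds, and where the energy stands against the starting complex. At the close of the computed path, 100% into the stretch of the path in which the bonds change, the electronic energy at B3LYP-D3(BJ)/def2-SVP in the gas phase stands at 40.4 kcal/mol below the complex of the two partners; C9-C6 is 1.54 Å long (bond order 0.96), O8-C1 is 1.51 Å long (0.91).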